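`C[S@H+:8][Si-:7](c1ccco1)c1ccco1`

In the reactant, S8 carries a methyl group, the hydrogen H8 and a formal positive charge. Its neighbour Si7 carries two furan rings, each attached through the ring carbon next to the oxygen, and a formal negative charge. The step as drawn is `C[S@H+:8][Si-:7](c1ccco1)c1ccco1>>C[S:8][SiH:7](c1ccco1)c1ccco1`. The step drawn here, read from left to right, is a shift of a hydrogen from sulfur to silicon in the Lewis adduct of a silylene with a single thiol molecule, the second half of the insertion into the S-H bond, computed in the gas phase. Reading the two sides against each other, one bond forms, Si7-H8, and one breaks, S8-H8, while H8 moves between two atoms that are bonded to each other on both sides. The methyl group stays on S8, both furan rings stay on Si7, and the two formal charges are gone in the product, `C[S:8][SiH:7](c1ccco1)c1ccco1`. Three questions arise from this drawing. How far has each of the two bonds come at the saddle point? Where does the charge go as H8 changes partners? And how high is the barrier?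

The geometry comes first. The bond to be broken starts with an S8-H8 distance of 1.35 Å at the reactant end of the path, and the optimised saddle point has lengths of 1.63 Å for Si7-H8 and 1.67 Å for S8-H8 at the transition state. The finished bond to silicon stands at an Si7-H8 distance of 1.49 Å at the product end of the path. By bond order is meant the Wiberg bond order in the IAO basis, by charge the IAO charge, at B3LYP-D3(BJ)/def2-SVP. The saddle point carries a bond order of 0.57 for Si7-H8 at the transition state and a bond order of 0.40 for S8-H8, beside a bond order of 0.71 for Si7-S8. How far along the way does that place each bond? Si7-H8 has covered 63% of the way to its product bond order, and S8-H8 has covered 62% of the way to its product bond order. Si7-H8 and S8-H8 are about equally far along at the transition state, with a synchronicity of 0.99 at the transition state. This is a late transition state, and the path has a single stage.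

Next comes the charge, atom by atom. On the silicon side the calculation has a charge of 0.29 e on Si7 at the reactant end of the path and a charge of 0.52 e on Si7 at the transition state. The sulfur side shows a charge of 0.18 e on S8 at the reactant end of the path and a charge of -0.07 e on S8 at the transition state. The migrating atom itself has a charge of 0.10 e on H8 at the reactant end of the path and a charge of 0.06 e on H8 at the transition state.

That leaves the energies. The setting, unless another is named: free energy (low modes after Grimme, 1 M), B3LYP-D3(BJ)/def2-TZVP//B3LYP-D3(BJ)/def2-SVP, the gas phase, with a barrier measured from the reactant at its lowest located minimum. The climb to the saddle point comes out as a 16.0 kcal/mol barrier above the reactant at its lowest located minimum, in free energy (low modes after Grimme, 1 M) at B3LYP-D3(BJ)/def2-TZVP//B3LYP-D3(BJ)/def2-SVP in the gas phase. What does a polar continuum do to this climb? Going from the gas phase to the SMD (solvation model based on density) continuum model of acetonitrile at B3LYP-D3(BJ)/def2-SVP, in electronic energy, raises the barrier, counted from the reactant at its lowest located minimum, by 2.0 kcal/mol. Where does the step end? The calculation arrives at a reaction energy that comes to -42.5 kcal/mol between the reactant and the product, each at its lowest located minimum, in free energy (low modes after Grimme, 1 M) at B3LYP-D3(BJ)/def2-TZVP//B3LYP-D3(BJ)/def2-SVP in the gas phase.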